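`CCO/[CH:3]=[CH:5]\[CH2:4][N:2]=[N+:1]=[N-:8]`

N8-C3 has to be made and N2-C4 has to be broken in the step `CCO/[CH:3]=[CH:5]\[CH2:4][N:2]=[N+:1]=[N-:8]>>CCO[C@@H:3]([CH:5]=[CH2:4])[N:8]=[N+:1]=[N-:2]`. The step drawn here, read from left to right, is a [3,3]-sigmatropic shift of an allylic azide (Winstein rearrangement). The reactant is an enol ether: C3 carries the ethoxy oxygen and a hydrogen and is double-bonded to C5, and the ethoxy group and C4 are drawn cis across that bond. C4 is a methylene carbon, joined to C5 and to N2 of the azide. The azide chain runs N2, N1, N8, with formal positive charge on N1 and formal negative charge on N8. C4-C5 rises to a double bond, and C5-C3 drops to a single bond. C3 in the product bears hydrogen, the ethoxy oxygen, C5 and N8, and is a stereocentre as drawn; C4 is the methylene end of its vinyl group, and N2 carries the formal negative charge. The level is B3LYP-D3(BJ)/def2-SVP throughout, and the kind of energy is electronic; every barrier is taken from the reactant at its lowest located minimum; the structures are the gas-phase ones throughout, and a solvent model is laid on them in single-point calculations. From the gas phase to a conductor-like polarizable continuum model of acetonitrile this step's barrier goes from 21.7 kcal/mol to 18.4 kcal/mol; that makes a shift of -3.3 kcal/mol. Looking at all 140 counted steps of this class, the barrier shifts by a median of -1.7 kcal/mol, in eight of ten steps by -2.6 kcal/mol to -0.7 kcal/mol; this step is one of the counted; it lies below that span. As for a further step of this class, take 1.7 kcal/mol off the value in the gas phase, and the result estimates that step's barrier in the conductor-like model of acetonitrile; the margin that goes with the estimate is 1.0 kcal/mol (so far does the span reach from its median); no error of a continuum model is in that margin, only the spread of the shift; more than half of the median shift is margin here (1.0 kcal/mol of 1.7 kcal/mol): the direction carries to a further step, the size much less so. Worked through for this step, 21.7 kcal/mol less 1.7 kcal/mol equals 20.0 kcal/mol; the calculation in the conductor-like model of acetonitrile gives 18.4 kcal/mol, and that leaves 1.6 kcal/mol, outside the margin; the barrier in the gas phase, left as it is, lies 3.3 kcal/mol from the value computed in the conductor-like model of acetonitrile.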